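`COC(=O)C[N+:2](=[CH2:9])[O-:4].C[C:5]([N+](=O)[O-])=[CH2:6]`

Note to self on this pair, starting from the drawings. The alkene `[CH2:6]=[C:5](C)[N+](=O)[O-]` is the same in both reactions: C5 carries a methyl group and a nitro group, and C6 is a methylene end. The other partner is a nitrone in both reactions, with C9 as a methylene end double-bonded to N2 and O4 also on N2. In `[CH2:9]=[N+:2]([O-:4])CC(=O)OC` the group on N2 is a (methoxycarbonyl)methyl group, and in `C=[N+]([O-])CC` it is an ethyl group. Both groups attach through a methylene; past it, the first has an ester group and the second a methyl end.

C9-C6 forms and O4-C5 forms, C9-N2 drops to a single bond, and C6-C5 drops to a single bond. The products `COC(=O)C[N:2]1[CH2:9][CH2:6][C@@:5](C)([N+](=O)[O-])[O:4]1` and `CC[N:2]1[CH2:9][CH2:6][C@@:5](C)([N+](=O)[O-])[O:4]1` each contain a ring of five atoms. The varied group sits on N2, next to C9 and O4, and N2 itself gains no new bond.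

The forecaster reasoned that the nitro group would make the alkene the electron-poor partner. It reasoned that the ethyl group would leave the nitrone fairly electron-rich and ready to donate. It expected the ester to pull density out of the nitrone through the saturated carbon. The forecaster concluded that the ethyl member would have the lower barrier, and it reasoned that a purely inductive effect would set the size of the gap.

Energies are given in electronic energy at ωB97M-V/def2-TZVP//B3LYP-D3(BJ)/def2-SVP in the gas phase, unless something else is named, and a barrier is counted from the separated molecules. On the ordering of the two members, the blind forecast that the ethyl member would have the lower barrier does not hold: the barrier in electronic energy above the separated molecules at ωB97M-V/def2-TZVP//B3LYP-D3(BJ)/def2-SVP in the gas phase for the ethyl member, 8.3 kcal/mol, is higher than that for the (methoxycarbonyl)methyl member, 6.7 kcal/mol. The blind forecast of 1.2 kcal/mol for the gap by which the ethyl member would lie below the other, both barriers taken in electronic energy above the separated molecules at ωB97M-V/def2-TZVP//B3LYP-D3(BJ)/def2-SVP in the gas phase, came out 2.8 kcal/mol too large. From one member to the other, the barrier in electronic energy above the separated molecules at ωB97M-V/def2-TZVP//B3LYP-D3(BJ)/def2-SVP in the gas phase of the (methoxycarbonyl)methyl member lies 1.6 kcal/mol below that of the ethyl member.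

Now the two transition states, each exo, with the reacting atoms in a ring of five atoms. By bond order is meant the Wiberg bond order in the IAO basis, at B3LYP-D3(BJ)/def2-SVP. The varied group stands beside C9 and O4, which puts C9-C6 and O4-C5 up for inspection next. For these two new bonds, the two members are about the same in the C9-C6 distance, the O4-C5 distance, the share of its change in bond order that C9-C6 has made and the share of its change in bond order that O4-C5 has made, all at the transition state. Within each member, the two bonds compare like this: at the transition state of the (methoxycarbonyl)methyl member, C9-C6 is further along than O4-C5, and C9-C6 is further along than O4-C5 at the transition state of the ethyl member. As for the place on the path, the transition state is early in both members.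

Next, where the step ends: the reaction energy in electronic energy between the separate, relaxed molecules of the two sides at ωB97M-V/def2-TZVP//B3LYP-D3(BJ)/def2-SVP in the gas phase for the (methoxycarbonyl)methyl member, -43.0 kcal/mol, is lower than that for the ethyl member, -39.6 kcal/mol.

Last check, on how far the effect hangs on the method: the barrier in electronic energy above the separated molecules at B3LYP-D3(BJ)/def2-SVP in the gas phase for the ethyl member, 1.9 kcal/mol, is higher than that for the (methoxycarbonyl)methyl member, -0.1 kcal/mol.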